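`Fc1c(F)c(F)c(/[CH:4]=[CH:9]/[O:3][CH2:8][C:7]#[CH:2])c(F)c1F>>Fc1c(F)c(F)c([C@@H:4]([CH:2]=[C:7]=[CH2:8])[CH:9]=[O:3])c(F)c1F`

`CCOC(=O)/[CH:4]=[CH:9]/[O:3][CH2:8][C:7]#[CH:2]>>CCOC(=O)[C@H:4]([CH:2]=[C:7]=[CH2:8])[CH:9]=[O:3]`

As drawn, from left to right, either reaction is a propargyl Claisen-type [3,3]-sigmatropic rearrangement to an allene.

Common to both reactions is a chain of six atoms, running C4, C9, O3, C8, C7, C2. In each reactant, C4 and C9 share a double bond, C9 carries the ether oxygen O3, and O3 is bonded to the methylene carbon C8. C8 is bonded in turn to C7, which has a triple bond to the terminal carbon C2. Each reactant is therefore a propargyl ether of an enol. In both reactions, the new bond C4-C2 forms and O3-C8 breaks. Along the same chain, C9-O3 rises to a double bond, C8-C7 rises to a double bond, C4-C9 drops to a single bond, and C7-C2 drops from a triple to a double bond. The one group that differs stands on C4, an atom that gains a bond. The pentafluorophenyl member carries there a benzene ring with fluorine on all five remaining ring carbons; the ethoxycarbonyl member carries an ethyl ester group, bonded to C4 through its carbonyl carbon. Each product is an aldehyde: C4 holds one hydrogen, the changed group, the formyl group made of C9 and O3, and the allene C2, C7, C8 through C2, with C8 as its methylene end.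

The numbers compared are electronic energies at B3LYP-D3(BJ)/def2-SVP; which barrier is the lower is said only for gaps over 1.0 kcal/mol; no structure is optimised anew in the solvent model: the geometries are the gas-phase ones; for either member a barrier is the height above the reactant at its lowest located minimum. The pentafluorophenyl member comes to a barrier of 28.7 kcal/mol in the gas phase, the ethoxycarbonyl member to one of 30.2 kcal/mol, a gap of 1.5 kcal/mol with the pentafluorophenyl member as the lower. For the pentafluorophenyl member the barrier in a conductor-like polarizable continuum model of acetonitrile is 28.7 kcal/mol, for the ethoxycarbonyl member it is 30.6 kcal/mol, a gap of 1.9 kcal/mol with the pentafluorophenyl member as the lower. The pentafluorophenyl member's barrier moves by 0.0 kcal/mol from the gas phase to the conductor-like model of acetonitrile, the ethoxycarbonyl member's by +0.4 kcal/mol; with its sign, as the ethoxycarbonyl member's barrier less the pentafluorophenyl member's, the gap reads +1.5 kcal/mol and then +1.9 kcal/mol: a move of 0.4 kcal/mol. Taking the counted pairs of the class together, 79 pairs of 54 reactions, a single barrier moves by a median of 0.5 kcal/mol, the gap of a pair by a median of 0.4 kcal/mol, signs left aside; eight of ten gaps keep within 0.7 kcal/mol; of the 64 pairs whose gap is called in the gas phase, the order is kept in the conductor-like model of acetonitrile by 62, turned round by none and too close to call for 2; the count holds this pair too. If a further pair of this class is in question, the estimate of the gap in the conductor-like model of acetonitrile is the gap in the gas phase, to within 0.7 kcal/mol in eight cases of ten; a barrier by itself moves by 0.5 kcal/mol in the median, more than a gap (0.4 kcal/mol) but less than twice as far; these numbers leave aside how near the continuum model comes to the truth. For this pair the gap's move is 0.4 kcal/mol: within the 0.7 kcal/mol of eight in ten; the order of the two holds, with the pentafluorophenyl member the lower in the gas phase as in the conductor-like model of acetonitrile.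

How often such an estimate holds was counted on some computed cases of the class; for further cases it may hold less often.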